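Look at the reaction as drawn, `Fc1ccccc1[C:1]1=[CH:8][CH2:5][N:6]=[N:2][CH2:9]1>>Fc1ccccc1[C:1]([CH:8]=[CH2:5])=[CH2:9].[N:6]#[N:2]`, and ask what sits on the atoms that react. N6 and N2 are doubly bonded to each other, and each carries one methylene group: C5 on N6, C9 on N2. As drawn, from left to right, this step is a retro-Diels-Alder loss of dinitrogen from a 3,6-dihydropyridazine to a diene. What is the molecule on the left? It is a six-membered ring of four carbons and two nitrogens, with a fluorophenyl group as its one substituent. C1 bears that group, a phenyl ring with fluorine on the carbon next to the point of attachment. C1 is singly bonded to C9 and doubly bonded to C8, and C8 carries one hydrogen and is singly bonded to C5. What stands on the right? You find two separate molecules: dinitrogen, made of N6 and N2, and an open-chain diene with C1 and C8 as its inner carbons and C9 and C5 as its terminal methylene carbons. Which bonds are gone? C5-N6 and C9-N2 break. Which are new? No pair of atoms unbonded on the left is bonded on the right. C5-C8 rises to a double bond, C1-C9 rises to a double bond, and N2-N6 rises to a triple bond. C8-C1 drops to a single bond. The geometries come from B3LYP-D3(BJ)/def2-SVP and stay the same at both levels; all energies are electronic energies in the gas phase; reaction energies are differences between the separate, relaxed molecules of the two sides. The reaction energy of this step is -29.0 kcal/mol at B3LYP-D3(BJ)/def2-SVP, -35.4 kcal/mol at B3LYP-D3(BJ)/def2-TZVP; the shift is -6.4 kcal/mol. Over 345 counted steps of this class, shifts run from -6.6 kcal/mol to -5.5 kcal/mol in eight cases of ten, with a median of -6.1 kcal/mol; this step, one of those counted, lies inside that span. Given a further step of the class, take 6.1 kcal/mol off the value at B3LYP-D3(BJ)/def2-SVP, and the result estimates its reaction energy at B3LYP-D3(BJ)/def2-TZVP, with a margin of 0.6 kcal/mol, as far as that span reaches from the median; what the margin covers is the shift's spread among the counted steps, not the error of either level. On this step: -29.0 kcal/mol less 6.1 kcal/mol gives -35.1 kcal/mol; at B3LYP-D3(BJ)/def2-TZVP the calculation gives -35.4 kcal/mol, a gap of 0.3 kcal/mol, inside the margin.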